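Look at the groups around the reacting atoms in `[cH:5]1[cH:1]n(C(=O)/C=C/c2ccccc2)c2ccc(cc21)OC.[CH3:6]>>c1(ccccc1)/C=C/C(N1c2ccc(OC)cc2[C@@H:5]([CH3:6])[CH:1]1)=O`. C1 carries one hydrogen and is bonded to the ring nitrogen, and that nitrogen bears the cinnamoyl group. C5 carries one hydrogen and is bonded to a ring-fusion carbon of the benzene ring. The methoxy group sits on the benzene ring, next to neither reacting atom. C6 is the carbon of the methyl radical.

Which bonds change? C5-C6 forms, and C5-C1 becomes a single bond. In the product you can see the unpaired electron on C1. In kind, the step is an attack of a small carbon radical at a carbon of a five-membered aromatic ring.

What would you expect from the structures alone? The forecaster thought the small methyl radical should meet minimal hindrance and only mild polar effects. It reasoned that C1-C5 would behave much like an enamide double bond with some aromatic stabilization to pay. The forecaster argued that the acyl group on nitrogen would draw away the lone pair and leave that bond more alkene-like. It concluded that the barrier should lie slightly above that of a simple alkene. The forecaster reasoned that so clearly exothermic an addition should have an early transition state. It expected the aromatic penalty to make the forming bond slightly tighter than in the most reactive alkenes.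

So how long is the forming bond at the transition state? The calculation gives C5-C6 measuring 2.22 Å in the transition structure. The forecast of 2.28 Å for C5-C6 ended up 0.06 Å too long. The finished bond shows C5-C6 of length 1.53 Å in the path's last minimum. Now the other bond, in its three pictures: C5-C1 at 1.35 Å at the start of the path, C5-C1 at 1.38 Å in the transition structure and C5-C1 at 1.50 Å at the path's end.

What is the barrier? Gas-phase electronic energy is meant, counted from the isolated molecules. The neural network potential OrbMol v2 yielded coordinates and energies. The addition faces a 7.9 kcal/mol barrier. The blind forecast of 8.0 kcal/mol for the barrier was 0.1 kcal/mol too high. And where does the step finish? It comes to a reaction energy of -24.3 kcal/mol, between the separate, relaxed molecules of both sides. One starting conformer lies behind the barrier. The potential imitates ωB97M-V with def2-TZVPD. The energy of the separated reactants was raised by four tenths of a kcal/mol, a shift fitted to DFT on like steps.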